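What could the forecaster see? It had the structures, the drawn change and the level of theory, and it had no number from the calculation. The step is this: `Cc1cc(-c2cccnc2)c[n:5][c:9]1[N:7]=[N+:8]=[N-:6]>>Cc1cc(-c2cccnc2)c[n:5]2[c:9]1[n:7][n:8][n:6]2`. The step drawn here, read from left to right, is an azide-tetrazole ring closure.

What does the drawing itself settle? The azide sits on C9, and N5 is the ring atom beside C9. The drawn new bond is N5-N6, which joins the ring nitrogen to the terminal nitrogen of the azide chain. A methyl group stands on the ring carbon next to C9, and a second pyridine ring is attached elsewhere on the same ring. The drawn product carries a new five-membered ring with four nitrogen atoms. The drawing cannot show how high the climb is, how long N5-N6 is at the transition state, or how much of the new bond exists there.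

The forecaster pictured the lone pair of N5 attacking the end of the azide. The forecaster reasoned that the methyl group would be mildly donating and that the second pyridine ring would be mildly withdrawing. It judged that these two effects would nearly cancel. The barrier should therefore resemble that of the unsubstituted parent, with the bending of the azide as the main cost. The forecaster argued that the azide would have to bend before much bond formation. The new bond should then still be long at the transition state, and that transition state should come early.

Each of these claims needs a number. How high is the climb? What follows is electronic energy at ωB97M-V/def2-TZVP on geometries from B3LYP-D3(BJ)/def2-SVP in the gas phase, with each barrier counted from the reactant at its lowest located minimum, wherever nothing else is named. The calculation returns a barrier of 19.8 kcal/mol at ωB97M-V/def2-TZVP//B3LYP-D3(BJ)/def2-SVP in the gas phase, in electronic energy, above the reactant at its lowest located minimum. The blind forecast of 20.0 kcal/mol for the barrier in electronic energy above the reactant at its lowest located minimum at ωB97M-V/def2-TZVP//B3LYP-D3(BJ)/def2-SVP in the gas phase came out 0.2 kcal/mol too high, which counts as a hit.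

A barrier leaves open where the path ends. That end lies at a -5.1 kcal/mol reaction energy at ωB97M-V/def2-TZVP//B3LYP-D3(BJ)/def2-SVP in the gas phase, in electronic energy, between the reactant and the product, each at its lowest located minimum. Does the path pause anywhere on the way? The path runs in one stage.

Next comes the distance across the closing gap. The optimised structure has N5-N6 measuring 1.99 Å at the transition state. The forecast of 2.00 Å for N5-N6 came out 0.01 Å too long, which counts as a hit. What does that distance stand against? The closed ring has N5-N6 measuring 1.35 Å at the product end of the path.

How much bond exists at the saddle point, and what has happened to the charges? Bond orders are Wiberg bond orders in the IAO basis and charges are IAO charges, at B3LYP-D3(BJ)/def2-SVP. One end of the new bond carries -0.31 e on N5 at the reactant end of the path, and then -0.18 e on N5 at the transition state. The other end carries -0.13 e on N6 at the reactant end of the path, and then -0.07 e on N6 at the transition state. The computed structure has N5-N6 with a bond order of 0.45, with C9-N7 with a bond order of 1.18 and N8-N6 with a bond order of 2.09. How far along is the new bond? N5-N6 has made 36% of its change in bond order. The blind forecast that the transition state would be early holds: the transition state is early.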